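Bonds to make and break in this one, labels as drawn: `C[C:6]#[N+:9][N-:5][C:7](c1ccccc1)=[CH2:4]>>C[C:6]1=[N:9][N:5]=[C:7](c2ccccc2)[CH2:4]1`.

The step drawn here, read from left to right, is a 1,5-electrocyclisation of an N-vinyl nitrile imine.

One bond to make: C6-C4, a new bond joining the two ends of the five-atom chain C6, N9, N5, C7, C4. No bond is gone outright; the other drawn changes are changes of bond order. On the left stands the nitrile imine, an open chain with two formal charges, plus on N9 and minus on N5. C6 carries a methyl group and is triple-bonded to N9, and N9 is singly bonded to N5, which is singly bonded to C7. C7 carries a phenyl group and is double-bonded to C4, a methylene end. On the right stands a five-membered ring of three carbons and two adjacent nitrogens, drawn with no formal charges. C6-N9 drops to a double bond. N5-C7 rises to a double bond. C7-C4 drops to a single bond. C4, with its two hydrogens, now links C6 and C7 as the one ring atom with no double bond.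

A reaction energy is the difference between the reactant and the product, each at its lowest located minimum; both levels are run on one set of geometries, from B3LYP-D3(BJ)/def2-SVP; all energies are electronic energies in the gas phase.

The reaction energy of this step is -41.9 kcal/mol at B3LYP-D3(BJ)/def2-SVP, -52.3 kcal/mol at ωB97M-V/def2-TZVP; the shift is -10.4 kcal/mol.

Within the class, over 133 counted steps, shifts run from -12.4 kcal/mol to -10.3 kcal/mol in eight cases of ten, with a median of -11.2 kcal/mol; among those counted, this step lies inside that span.

For a further step in this class, take 11.2 kcal/mol off the value at B3LYP-D3(BJ)/def2-SVP, and the result estimates that step's reaction energy at ωB97M-V/def2-TZVP, usually to within 1.2 kcal/mol, that span's farthest reach from its median; that margin is on the change of level alone.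

Worked on this step, -41.9 kcal/mol less 11.2 kcal/mol makes -53.1 kcal/mol, against -52.3 kcal/mol at ωB97M-V/def2-TZVP; the difference, 0.8 kcal/mol, is inside the margin.

How often such an estimate holds was counted on some computed cases of the class; for further cases it may hold less often.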